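The question: which bonds change in the step `C=[C:8]([C:1](=O)O)[C:9](=O)[C:3](=C)C>>C=[C:3](C)[C:1](=O)O.C=[C:8]=[C:9]=O`, what stands at the reacting atoms, and what barrier does the step have at each of two levels of theory?

C1-C3 has to be made, C1-C8 and C9-C3 have to be broken, and C9-C8 rises to a double bond. A class means here the same pattern of bonds that form, break or change their order, between the same elements; its members are steps of two public data sets, computed anew.

The reactant `C=[C:3](C)[C:9](=O)[C:8](=C)[C:1](=O)O` is a ketone whose carbonyl carbon, C9, is bonded to two alkene carbons, C8 and C3. C8 carries a terminal methylene group through a double bond and is also bonded to C1, the carbon of a carboxylic acid group. C1 keeps its carbonyl oxygen and its hydroxyl group throughout the step. C3 carries a terminal methylene group through a double bond, and a methyl group as well. C9 carries the ketone oxygen. All four reacting atoms are carbon: C1 and C9 are carbonyl carbons, while C8 and C3 are alkene carbons. No hydrogen atom changes its place, and neither carbon-carbon double bond to a methylene group is among the bonds that change. At the saddle point the reacting atoms form a ring of four atoms: C1, C8, C9 and C3.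

The one reactant molecule gives two products. In `C=[C:3](C)[C:1](=O)O`, methacrylic acid, the new C1-C3 bond joins the carboxylic acid group to C3, which still bears its methyl and methylene groups. In `C=[C:8]=[C:9]=O`, propadienone, C9 is now bonded to C8 and the oxygen alone, with cumulated double bonds running from the methylene carbon through C8 and C9 to the oxygen.

Both barriers are electronic energies in the gas phase, counted from the minimum at the reactant end of the path, on geometries from B3LYP-D3(BJ)/def2-SVP. Between M06-2X/def2-TZVP and ωB97M-V/def2-TZVP this step's barrier moves by +0.8 kcal/mol: from 86.4 kcal/mol to 87.2 kcal/mol. For that change the class's median is +0.6 kcal/mol over 413 steps computed alike; eight of ten lie between -0.9 kcal/mol and +1.7 kcal/mol; this step lies inside that span. In eight of ten or more of these steps the class's median, added to the barrier at M06-2X/def2-TZVP, gave the barrier at ωB97M-V/def2-TZVP to within 1.5 kcal/mol: on a next step of the class computed alike allow for that much. For this step too the sum came within the allowance: 87.0 kcal/mol, 0.2 kcal/mol from its barrier at ωB97M-V/def2-TZVP; without the median added the miss is 0.8 kcal/mol; this step is one of the 413 steps counted.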